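In `c1nc([NH2:3])[cH:9][nH]1>>c1nc([NH3+:3])[c-:9][nH]1`, the bond to be made is N3-H9 and the bond to be broken is C9-H9. In this step, as in every member of its class, a hydrogen-nitrogen bond forms and a carbon-hydrogen bond breaks; the members are steps that start from one molecule, all from two public data sets and recomputed here. In the steps of one class the same bonds change and the same ones share an atom; the members have at most 9 non-hydrogen atoms.

The reactant is an aminoimidazole: a five-membered ring of three carbons and two nitrogens, with no formal charge anywhere. N3 is the nitrogen of the amino group; it stands outside the ring and carries two hydrogens. The ring carbon that bears this group has C9 as one neighbour and a ring nitrogen without hydrogen as the other. C9 is a ring carbon with H9 as its one hydrogen, and its second ring neighbour is the ring nitrogen that carries a hydrogen. Between these two ring nitrogens lies the remaining ring carbon, with a hydrogen of its own. N3 and C9 share no bond: the amino-bearing carbon stands between them, and both are attached to it. H9 is the atom that changes partner, from C9 to N3, within one molecule. In the product, N3-H9 is the new bond: N3 now bears three hydrogens and a formal positive charge, and C9 bears no hydrogen and a formal negative charge.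

B3LYP-D3(BJ)/def2-SVP for energies, geometries and harmonic frequencies alike, an ideal gas at 298.15 K and 1 atm; in this class one molecule passes through the saddle point, and barriers count from the minimum at the reactant end of the path. Zero-point energy, thermal enthalpy and entropy all change on the way up; the first two changes, and minus the temperature times the third, make the electronic barrier a free energy of activation. The electronic barrier of this step, 76.6 kcal/mol, becomes 73.9 kcal/mol in free energy: the correction amounts to -2.7 kcal/mol. The class is counted over 197 steps: their median correction is -3.7 kcal/mol, and four in five of them fall between -4.4 kcal/mol and -3.0 kcal/mol; the step told here lies over that range. A margin of 0.7 kcal/mol around the electronic barrier less 3.7 kcal/mol took in at least four in five of these steps: keep it for a further step. Here: 72.9 kcal/mol with the median correction, 73.9 kcal/mol by the calculation: 1.0 kcal/mol apart, outside the margin.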